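What could the forecaster see, and what could it not? It saw the drawn reaction, `C[O:2][C@H:4](C)/[C:7](N)=[CH:1]/C>>C[O:2][C@H:1](C)/[C:7](N)=[CH:4]\C`, along with the bonds that change, the level and the medium. It saw no number from the calculation.

Read off the drawing, O2 carries a methyl group and is bonded to C4 in the reactant and to C1 in the product. C7 bears the amino group and stands between C1 and C4, and each of those two carbons bears a methyl group. C1-O2 forms, C4-O2 breaks, C7-C1 drops to a single bond and C4-C7 rises to a double bond. The reacting atoms form a ring of four atoms at the transition state.

The forecaster pictured a shift of the methoxy group along a three-carbon unit. It reasoned that the reactant and the product share one constitution. It judged the two ends to be close in energy, and it expected a symmetric passage. The forecaster thought a suprafacial migration through a four-membered arrangement would be electronically unfavourable. It pictured a tight and strongly polarised passage, with negative character on the oxygen and the carbon unit approaching an allyl cation. The forecaster reasoned that the positive charge would rest on C1 and C4, and that C7 would be a node. The amino group on C7 would then offer no real help, and the methyl groups should add only mild stabilisation. The forecaster concluded that the barrier would stand above those of ordinary pericyclic shifts. Both carbon-oxygen contacts should be stretched beyond a normal single bond, and the forecaster expected them to be equal in length. The oxygen would stand equally far from C1 and C4, and the transition state would be central.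

What must be fixed before any energy is weighed? The convention comes first: energies are given in electronic energy at ωB97M-V/def2-TZVP//B3LYP-D3(BJ)/def2-SVP in the gas phase, unless something else is named, and a barrier is counted from the minimum at the reactant end of the path. What separates the two ends of the path? The calculation gives a reaction energy in electronic energy between the minima at the two ends of the path at ωB97M-V/def2-TZVP//B3LYP-D3(BJ)/def2-SVP in the gas phase that comes to 2.6 kcal/mol. How high is the climb between them? The computed answer is a barrier of 71.0 kcal/mol in electronic energy above the minimum at the reactant end of the path at ωB97M-V/def2-TZVP//B3LYP-D3(BJ)/def2-SVP in the gas phase. The blind forecast of 42.0 kcal/mol for the barrier in electronic energy above the minimum at the reactant end of the path at ωB97M-V/def2-TZVP//B3LYP-D3(BJ)/def2-SVP in the gas phase lies 29.0 kcal/mol under the calculated value.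

The structure at the top of that climb carries a single imaginary frequency of 297i cm-1. What are the carbon-oxygen distances to begin from? The two single bonds in question are C4-O2 at 1.41 Å at the reactant end of the path and C1-O2 at 1.42 Å at the product end of the path. At the top, the forming bond stands as C1-O2 at 2.26 Å at the transition state. The forecast of 2.05 Å for C1-O2 is 0.21 Å shorter than the calculated value. The breaking bond stands as C4-O2 at 2.27 Å. The forecast of 2.05 Å for C4-O2 is 0.22 Å shorter than the calculated value. Set side by side, C1-O2 at the transition state, 2.26 Å, and C4-O2, 2.27 Å, are about the same.

Distances leave open how much bonding remains at that point, and for this a further measure has to be defined: by bond order is meant the Wiberg bond order in the IAO basis, by charge the IAO charge, at B3LYP-D3(BJ)/def2-SVP. The two contacts to oxygen show a bond order of 0.34 for C1-O2 at the transition state and a bond order of 0.34 for C4-O2. Within the three-carbon unit the calculation has a bond order of 1.38 for C7-C1 and a bond order of 1.40 for C4-C7.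

Does the path pause anywhere on the way? The path has a single stage. Which carbon-oxygen bond moves sooner? Along the path C4-O2 changes before C1-O2. How is the motion at the top shared out? C1-O2 makes up 34% of the stretching of the two forming and breaking bonds in the imaginary mode, and C4-O2 makes up 66% of the stretching of the two forming and breaking bonds in the imaginary mode. How far has each bond come? C1-O2 has covered 36% of the way to its product bond order at the transition state, and C4-O2 has covered 66% of the way to its product bond order. On average the two forming and breaking bonds stand at 51% of their change in bond order. The blind forecast that the transition state would be central holds: the saddle point is central.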